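`CO[C@@H:3]1[C:2](=O)[CH:8]=[C:9]1O[Si](C)(C)C`

What happens to the ring opening of this methoxy-bearing four-membered ketone when the trimethylsiloxy group on C9 is replaced by a 4-cyanophenyl group?

Let us start with the two drawings, `CO[C@@H:3]1[C:2](=O)[CH:8]=[C:9]1O[Si](C)(C)C` and `CO[C@H:3]1[C:2](=O)[CH:8]=[C:9]1c1ccc(C#N)cc1`. Each molecule is a four-membered ring holding a ketone and one alkene. C2 carries the carbonyl oxygen, C3 carries the methoxy group and a hydrogen, C8 carries a hydrogen, and C9 carries the group that varies. The bond that breaks is C2-C3. C9-C3 rises to a double bond, C8-C9 drops to a single bond, and C2-C8 rises to a double bond, leaving a ketene at C2. The methoxy group on C3 is common to both members. The change sits on C9, an atom bonded to C3, which is one end of the breaking bond. C9 keeps its three neighbours as drawn and trades its double bond to C8 for one to C3.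

Now to what one might foresee from the structures. The forecaster reasoned that the oxygen of the trimethylsiloxy group would donate through C9 and C8 into the carbonyl at C2. It thought this donation would stabilize the reactant. It expected that stabilization to be largely lost on the way to the transition state. The forecaster assumed that the 4-cyanophenyl group would keep roughly the same conjugation in reactant, transition state and product. The forecaster expected the trimethylsiloxy member to have the higher barrier and guessed a size for the gap.

Barriers are counted from the reactant at its lowest located minimum; unless something else is named they are given in electronic energy, in the gas phase, at ωB97M-V/def2-TZVP//B3LYP-D3(BJ)/def2-SVP. The blind forecast that the 4-cyanophenyl member would have the lower barrier holds: the barrier in electronic energy above the reactant at its lowest located minimum at ωB97M-V/def2-TZVP//B3LYP-D3(BJ)/def2-SVP in the gas phase for the 4-cyanophenyl member, 37.0 kcal/mol, is lower than that for the trimethylsiloxy member, 38.7 kcal/mol. On the size of the gap, the blind forecast of 2.0 kcal/mol for the gap by which the 4-cyanophenyl member would lie below the other, both barriers taken in electronic energy above the reactant at its lowest located minimum at ωB97M-V/def2-TZVP//B3LYP-D3(BJ)/def2-SVP in the gas phase, came out 0.3 kcal/mol too large, which counts as a hit. Set side by side, the barrier in electronic energy above the reactant at its lowest located minimum at ωB97M-V/def2-TZVP//B3LYP-D3(BJ)/def2-SVP in the gas phase of the 4-cyanophenyl member lies 1.7 kcal/mol below that of the trimethylsiloxy member.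

Now look at each transition state. Before we compare them, a word on terms: by bond order is meant the Wiberg bond order in the IAO basis, at B3LYP-D3(BJ)/def2-SVP. The bond to take up is C2-C3, whose end at C3 is the neighbour of the varied group. C2-C3 at the transition state of the trimethylsiloxy member, 2.15 Å, is longer than that bond at the transition state of the 4-cyanophenyl member, 2.10 Å. As to where each saddle point stands on the path, the transition state is central in both members.

Where the step ends is the next question: the reaction energy in electronic energy between the separate, relaxed molecules of the two sides at ωB97M-V/def2-TZVP//B3LYP-D3(BJ)/def2-SVP in the gas phase for the 4-cyanophenyl member, -2.8 kcal/mol, is lower than that for the trimethylsiloxy member, 5.5 kcal/mol. Finally, set the barriers above beside this comparison: the barrier in electronic energy above the reactant at its lowest located minimum at B3LYP-D3(BJ)/def2-SVP in the gas phase for the 4-cyanophenyl member, 32.8 kcal/mol, is lower than that for the trimethylsiloxy member, 35.2 kcal/mol.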